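Two bonds have to be made in `CC[C:5](C(=O)OC)=[N+:1]=[N-:2].CC(=O)[C:4]#[CH:6]>>CC[C@@:5]1(C(=O)OC)[N:1]=[N:2][C:4](C(C)=O)=[CH:6]1`: C5-C6 and N2-C4. C5-N1 drops to a single bond, and C6-C4, a triple bond in the alkyne, is a double bond in the product. C5, the diazo carbon, carries an ethyl group and an ester group; C4 carries an acetyl group and C6 a hydrogen. The product ring holds five atoms: C5, N1, N2, C4 and C6.

The step drawn here, read from left to right, is a 1,3-dipolar cycloaddition of a diazo compound to an alkyne.

How high is the barrier of this step? The question is less simple than it looks, for every figure in this discussion belongs to one and the same saddle point. Which kind of energy is quoted, and from which starting point is the count made?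

The level is ωB97M-V/def2-TZVP//B3LYP-D3(BJ)/def2-SVP in the gas phase, the energies are given in electronic energy and a barrier is counted from the separated molecules, unless something else is named. The discussion opens with a barrier of 11.7 kcal/mol at ωB97M-V/def2-TZVP//B3LYP-D3(BJ)/def2-SVP in the gas phase, in electronic energy, above the separated molecules. With the zero-point term included, the figure becomes a barrier of 12.4 kcal/mol at ωB97M-V/def2-TZVP//B3LYP-D3(BJ)/def2-SVP in the gas phase, in electronic energy with zero-point energy, above the separated molecules. The enthalpy comes next, and the calculation places the saddle point at a barrier of 12.1 kcal/mol at ωB97M-V/def2-TZVP//B3LYP-D3(BJ)/def2-SVP in the gas phase, in enthalpy, above the separated molecules.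

The free energy of activation is the free energy of the saddle point minus that of the reactants in their standard state, the quantity that transition state theory places in the exponent of the rate constant. The harmonic treatment yields a barrier of 24.6 kcal/mol at ωB97M-V/def2-TZVP//B3LYP-D3(BJ)/def2-SVP in the gas phase, in free energy (harmonic, 1 atm), above the separated molecules. Going from electronic energy to free energy (harmonic, 1 atm) at B3LYP-D3(BJ)/def2-SVP in the gas phase raises the barrier, counted from the separated molecules, by 12.9 kcal/mol. Treating the low modes after Grimme yields a barrier of 25.7 kcal/mol at ωB97M-V/def2-TZVP//B3LYP-D3(BJ)/def2-SVP in the gas phase, in free energy (low modes after Grimme, 1 atm), above the separated molecules. The standard state remains to be considered, and the harmonic figure for the new choice is a barrier of 22.7 kcal/mol at ωB97M-V/def2-TZVP//B3LYP-D3(BJ)/def2-SVP in the gas phase, in free energy (harmonic, 1 M), above the separated molecules. Its partner with the Grimme treatment is a barrier of 23.8 kcal/mol at ωB97M-V/def2-TZVP//B3LYP-D3(BJ)/def2-SVP in the gas phase, in free energy (low modes after Grimme, 1 M), above the separated molecules.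

From where, then, does the count begin? The two molecules also form a complex, and this minimum offers a second zero. The calculation reports a barrier of 18.2 kcal/mol at ωB97M-V/def2-TZVP//B3LYP-D3(BJ)/def2-SVP in the gas phase, in electronic energy, above the complex of the two partners. The corresponding free-energy figure is a barrier of 18.8 kcal/mol at ωB97M-V/def2-TZVP//B3LYP-D3(BJ)/def2-SVP in the gas phase, in free energy (low modes after Grimme, 1 M), above the complex of the two partners. Counted from the complex of the two partners the barrier in electronic energy at B3LYP-D3(BJ)/def2-SVP in the gas phase is 9.0 kcal/mol higher than counted from the separated molecules. The depth of the complex is no sharp number here: in a double-zeta basis close partners borrow each other's basis functions, and that lowers both the complex and the transition state by a few kcal/mol against the separated molecules.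

Where does the step lead? The path shows a -45.4 kcal/mol reaction energy at ωB97M-V/def2-TZVP//B3LYP-D3(BJ)/def2-SVP in the gas phase, in electronic energy, between the minima at the two ends of the path. The geometry method finds a -40.3 kcal/mol reaction energy at B3LYP-D3(BJ)/def2-SVP in the gas phase, in electronic energy, between the minima at the two ends of the path.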